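`Fc1c(F)c(F)c([C@@H:3]2[CH:4]=[CH:6][CH:9]=[CH:8]2)c(F)c1F`

Student: How high is the barrier for moving the hydrogen around the ring in this pentafluorophenyl cyclopentadiene, and how does the answer depend on the level that is asked?

Tutor: Start with the bonds. H3-C3 breaks and H3-C8 forms, and nothing else is made or cut. Now look at where these atoms sit in the reactant `Fc1c(F)c(F)c([C@@H:3]2[CH:4]=[CH:6][CH:9]=[CH:8]2)c(F)c1F`. C3 is the ring carbon that carries both H3 and the pentafluorophenyl group, and it has single bonds to its two ring neighbours, C4 and C8. C8 is therefore the atom next door, and the hydrogen passes from one ring carbon to the adjacent one. The rest of the five-membered ring has to rearrange its double bonds in the same step. C3-C4 rises to a double bond and C4-C6 drops to a single bond. C6-C9 rises to a double bond and C9-C8 drops to a single bond. The result is `Fc1c(F)c(F)c([C:3]2=[CH:4][CH:6]=[CH:9][CH2:8]2)c(F)c1F`, in which C8 is a methylene carbon and the aryl-bearing C3 belongs to the diene. The fluorinated ring is drawn the same on both sides.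

That leaves the questions which the drawing cannot answer. How high is the saddle point above the reactant? What does the number become when the same structures are handed to other levels? What is the energy difference between the two sides?

A convention is needed here: barriers are counted from the reactant at its lowest located minimum; unless something else is named they are given in electronic energy, in the gas phase, at B3LYP-D3(BJ)/def2-SVP. All geometries, of the saddle point and of the minima on either side, were optimised at that level, and every other level is a single point on those structures.

For the climb itself the calculation finds a 23.6 kcal/mol barrier in electronic energy above the reactant at its lowest located minimum at B3LYP-D3(BJ)/def2-SVP in the gas phase. Leaving out the dispersion term while keeping the basis set yields a 22.7 kcal/mol barrier in electronic energy above the reactant at its lowest located minimum at B3LYP/def2-SVP//B3LYP-D3(BJ)/def2-SVP in the gas phase. With the other small basis set we have a 25.1 kcal/mol barrier in electronic energy above the reactant at its lowest located minimum at B3LYP/6-31G(d)//B3LYP-D3(BJ)/def2-SVP in the gas phase, and then a 26.0 kcal/mol barrier in electronic energy above the reactant at its lowest located minimum at B3LYP-D3(BJ)/6-31G(d)//B3LYP-D3(BJ)/def2-SVP in the gas phase. The last level in the set returns a 25.7 kcal/mol barrier in electronic energy above the reactant at its lowest located minimum at ωB97X-D/6-311+G(d,p)//B3LYP-D3(BJ)/def2-SVP in the gas phase.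

Now the two sides of the step. At the geometry's own level the computed value is a reaction energy of -7.4 kcal/mol in electronic energy between the separate, relaxed molecules of the two sides at B3LYP-D3(BJ)/def2-SVP in the gas phase. In the same order as above come a reaction energy of -7.9 kcal/mol in electronic energy between the separate, relaxed molecules of the two sides at B3LYP/def2-SVP//B3LYP-D3(BJ)/def2-SVP in the gas phase, a reaction energy of -8.4 kcal/mol in electronic energy between the separate, relaxed molecules of the two sides at B3LYP/6-31G(d)//B3LYP-D3(BJ)/def2-SVP in the gas phase and a reaction energy of -7.9 kcal/mol in electronic energy between the separate, relaxed molecules of the two sides at B3LYP-D3(BJ)/6-31G(d)//B3LYP-D3(BJ)/def2-SVP in the gas phase. The last level has a reaction energy of -4.7 kcal/mol in electronic energy between the separate, relaxed molecules of the two sides at ωB97X-D/6-311+G(d,p)//B3LYP-D3(BJ)/def2-SVP in the gas phase.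

Finally the shifts of the barrier, in that order again. Set against B3LYP-D3(BJ)/def2-SVP, B3LYP/def2-SVP//B3LYP-D3(BJ)/def2-SVP moves the barrier, counted from the reactant at its lowest located minimum, by 0.9 kcal/mol, which counts as about the same, both in electronic energy in the gas phase. Set against B3LYP-D3(BJ)/def2-SVP, B3LYP/6-31G(d)//B3LYP-D3(BJ)/def2-SVP raises the barrier, counted from the reactant at its lowest located minimum, by 1.5 kcal/mol, both in electronic energy in the gas phase. Set against B3LYP-D3(BJ)/def2-SVP, B3LYP-D3(BJ)/6-31G(d)//B3LYP-D3(BJ)/def2-SVP raises the barrier, counted from the reactant at its lowest located minimum, by 2.4 kcal/mol, both in electronic energy in the gas phase. Set against B3LYP-D3(BJ)/def2-SVP, ωB97X-D/6-311+G(d,p)//B3LYP-D3(BJ)/def2-SVP raises the barrier, counted from the reactant at its lowest located minimum, by 2.1 kcal/mol, both in electronic energy in the gas phase.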